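What happens when these two molecules meet, and what can I take from this step to a further one of its class?

Start with the groups on and next to the reacting atoms in the reaction as drawn: `C[N+:7](=[CH2:2])[N-:3]C(=O)C(F)(F)F.CCOC(=O)[C:8]#[CH:4]>>CCOC(=O)[C:8]1=[CH:4][N:3](C(=O)C(F)(F)F)[N:7](C)[CH2:2]1`.

The step drawn here, read from left to right, is a 1,3-dipolar cycloaddition of an azomethine imine to an alkyne.

In the azomethine imine, C2 is a methylene end, double-bonded to N7. N7 carries a methyl group and the formal positive charge, and a single bond joins it to N3. N3 carries the formal negative charge and a trifluoroacetyl group, attached through that group's carbonyl carbon. In the alkyne, C4 is the terminal carbon and holds one hydrogen, while C8 carries the ethyl ester group, attached through the ester's carbonyl carbon.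

Two bonds form between the molecules. C2-C8 joins the methylene end to the carbon with the ester group, and N3-C4 joins the nitrogen with the trifluoroacetyl group to the terminal carbon. C2-N7 drops to a single bond, and C8-C4 drops from a triple bond to a double bond. What is new in the product, `CCOC(=O)[C:8]1=[CH:4][N:3](C(=O)C(F)(F)F)[N:7](C)[CH2:2]1`, is a five-membered ring with two neighbouring nitrogens, both now free of formal charge, and with C2 as a methylene group bonded to C8.

The class here is one where two molecules meet at the saddle point; the barriers stand above the separated molecules, and B3LYP-D3(BJ)/def2-SVP, gas phase, supplied energies, geometries and harmonic frequencies. Zero-point energy is what a molecule's vibrations keep at absolute zero; a barrier takes in its change from starting point to saddle point. This step's correction, +0.8 kcal/mol, is the barrier with zero-point energy, 3.0 kcal/mol, less the electronic barrier, 2.2 kcal/mol. Four in five corrections among 392 counted steps of this class fall between +0.7 kcal/mol and +1.4 kcal/mol; the median is +1.0 kcal/mol; the step told here lies inside that range. With 1.0 kcal/mol added, the electronic barrier met the barrier with zero-point energy within 0.4 kcal/mol in at least four of five counted steps; the same serves for a further step of the class. The rule's answer for this step is 3.2 kcal/mol, the calculated barrier 3.0 kcal/mol; they part by 0.2 kcal/mol: inside the margin.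

How often such an estimate holds was counted on some computed cases of the class; for further cases it may hold less often.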